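I begin with the drawing alone: `[CH:4]#[N+:9][CH2-:5].C[C:2]#[C:3]c1ccoc1>>C[C:2]1=[C:3](c2ccoc2)[CH:4]=[N:9][CH2:5]1`. The step drawn here, read from left to right, is a 1,3-dipolar cycloaddition of a nitrile ylide to an alkyne. Partner A is `[CH:4]#[N+:9][CH2-:5]`, which bears C4, C5 and N9, and partner B is `C[C:2]#[C:3]c1ccoc1`, which bears C2 and C3.

The forecaster's first thought was that C5 would be a strongly nucleophilic end. It thought C4 would be only a weak electrophile.

Let me read the atoms myself. C4 carries one hydrogen and is tied to N9 by a triple bond. N9 has a formal plus charge. C5 is a methylene end with a formal minus charge. In partner B, C2 and C3 share a triple bond. C2 bears a methyl group. C3 bears a furan ring. In the product, C2, C3, C4, N9 and C5 make a five-membered ring. C2 and C3 share a double bond there, and so do C4 and N9. Two bonds must form: C4-C3 and C5-C2. I commit to that reading and move on.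

I turn to the height of the climb. The forecaster reasoned that the filled frontier orbital of partner A would lie high and donate into the empty orbital of partner B. It argued that neither the methyl group nor the furan ring would act as an acceptor. It judged partner B a reluctant partner for that reason. It expected the barrier to sit somewhat above that of a bare alkyne. It thought dispersion between the furan ring and partner A would offset part of that. From this it guessed a value for the barrier above the separated molecules.

Next, the two distances. The forecaster reasoned that C5 would attack C2 so that an electron deficiency building at C3 could spread into the furan ring, but it mistook the polarity, since nucleophilic attack at C2 would build up electron density at C3. It expected that supposed spread to make the saddle point markedly asynchronous. The forecaster expected C5-C2 to be well advanced there and C4-C3 to trail. It guessed a length for each of the two bonds.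

Then the look of the saddle point. The forecaster reasoned that the step should be strongly exothermic. It expected two pi bonds to give way to two sigma bonds. The forecaster concluded that the saddle point should resemble the reactants. It expected only slight bending of partner A. It expected an early transition state.

I turn to the calculation now. Energies are given in electronic energy at ωB97M-V/def2-TZVP//B3LYP-D3(BJ)/def2-SVP in the gas phase, unless something else is named, and a barrier is counted from the separated molecules.

I take the height of the climb. The calculation gives the step a barrier of 12.3 kcal/mol in electronic energy above the separated molecules at ωB97M-V/def2-TZVP//B3LYP-D3(BJ)/def2-SVP in the gas phase. The blind forecast of 11.0 kcal/mol for the barrier in electronic energy above the separated molecules at ωB97M-V/def2-TZVP//B3LYP-D3(BJ)/def2-SVP in the gas phase came out 1.3 kcal/mol too low, which counts as a hit. For the whole step it has a reaction energy in electronic energy between the separate, relaxed molecules of the two sides at ωB97M-V/def2-TZVP//B3LYP-D3(BJ)/def2-SVP in the gas phase that comes to -93.5 kcal/mol.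

I go to the geometry of the saddle point. The optimised structure has C4-C3 at 2.48 Å at the transition state. The forecast of 2.55 Å for C4-C3 came out 0.07 Å too long, which counts as a hit. Next comes C5-C2 at 2.43 Å. As for that distance, the forecast of 2.25 Å for C5-C2 came out 0.18 Å too short. For scale, I set beside these C4-C3 at 1.48 Å at the product end of the path and C5-C2 at 1.51 Å.

I need a measure of bonding now. Charges are IAO charges and bond orders are Wiberg bond orders in the IAO basis, at B3LYP-D3(BJ)/def2-SVP. With that measure I read C4-C3 with a bond order of 0.20 at the transition state and C5-C2 with a bond order of 0.22. Inside the two partners I find C3-C2 with a bond order of 2.51 and N9-C5 with a bond order of 1.46. C4-C3 stands at 18% of its change in bond order, and C5-C2 stands at 21% of its change in bond order. On average the two forming bonds stand at 20% of their change in bond order. C5-C2 and C4-C3 are about equally far along at the transition state. The path has a single stage. On the look of the saddle point, the blind forecast that the transition state would be early holds: the saddle point is early.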